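The question is which bonds change in `C=C[CH:2]=[C:5]=O.C1C[CH:1]=[CH:9]O1>>C=C[C@H:2]1[C:5](=O)[C@@H:1]2CCO[C@H:9]12` and how high the barrier of this step is.

Two bonds must be made: C2-C9 forms and C5-C1 forms. No bond breaks outright. Two double bonds are spent on them: C2-C5 drops to a single bond and C1-C9 drops to a single bond.

Now the partners, atom by atom. `C=C[CH:2]=[C:5]=O` is a ketene that carries a vinyl group. C5 is the central carbon of the ketene unit, with double bonds to the oxygen and to C2, and it bears no hydrogen. C2 bears one hydrogen and the vinyl group. `[CH:1]1=[CH:9]OCC1` is a five-membered ring of one oxygen, two methylene groups, C1 and C9. C9 is the ring carbon bonded to the oxygen, and C1 is the ring carbon bonded to a methylene group.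

The drawn product `C=C[C@H:2]1[C:5](=O)[C@@H:1]2CCO[C@H:9]12` pairs these atoms in one way: C2 is bonded to the oxygen-bearing C9, and the carbonyl carbon C5 is bonded to C1. C2, C5, C1 and C9 thus make up a four-membered ring, a cyclobutanone with its carbonyl at C5. This ring shares the C1-C9 edge with the five-membered ring, which keeps its oxygen and both methylene groups. The vinyl group stays on C2 as a spectator, and the oxygen stays on C5. Each of C2, C1 and C9 ends with one hydrogen and three different other neighbours, and the product is drawn with a fixed configuration at all three. No atom leaves, so the product holds every atom of both partners. The step is a cycloaddition, and one saddle point separates the partners from this product.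

Energies are electronic, at B3LYP-D3(BJ)/def2-SVP; the barrier is counted from the complex of the two partners; each number in a solvent rests on single points at the gas-phase geometries and is set against the gas phase; 0.5 kcal/mol or less counts as about the same.

The calculation gives a barrier of 14.6 kcal/mol in the gas phase.

Acetonitrile lowers the barrier by 6.8 kcal/mol in the conductor-like model and lowers it by 7.3 kcal/mol in SMD.

Toluene lowers the barrier by 3.5 kcal/mol in the conductor-like model and lowers it by 3.5 kcal/mol in SMD.

Acetonitrile leaves the barrier 3.3 kcal/mol below where toluene leaves it, both in the conductor-like model.

Charges are IAO charges.

The labelled atoms are C2 and C5 of the ketene unit and C1 and C9 of the ring, and at them C2-C9 and C5-C1 form, and C2-C5 and C1-C9 each drops to a single bond.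

The labelled atoms bear about as much charge, whatever its sign, at the transition state as at the reactant end of the path.

Take 100 steps computed alike whose labelled atoms bear about as much charge, signs aside, at the transition state: acetonitrile in the conductor-like model lowers the barrier in 51 of them, leaves it about the same in 33 and raises it in 16; this step is among the 51 with the lower barrier; in SMD acetonitrile lowers this step's barrier.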